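A forecaster given this step could see the structures, the bonds that change, the level and the medium, and could see no energy, length, bond order or charge from the calculation. As drawn, the step is `C[C:2](=[O:9])[O:8][CH2:3][C@H:1](C)C(F)(F)F>>C[C:2]([OH:9])=[O:8].C[C:1](C(F)(F)F)=[CH2:3]`. As drawn, from left to right, this step is an ester pyrolysis (syn elimination of an acid from a carboxylic or carbonic ester). In the reactant `C[C:2](=[O:9])[O:8][CH2:3][C@H:1](C)C(F)(F)F`, C2 carries a methyl group, a double bond to O9 and a single bond to O8. O8 is bonded to the methylene carbon C3, and C3 is bonded to C1. C1 bears H1, a methyl group and a trifluoromethyl group. H1-O9 forms, while H1-C1 and C3-O8 break. C1-C3 rises to a double bond in the alkene `C=C(C)C(F)(F)F`. In the acid `C[C:2](=[O:8])[OH:9]`, O8-C2 rises to a double bond and C2-O9 drops to a single bond.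

The forecaster pictured a cyclic transition state of six atoms in which O9 takes H1 from C1 while the carbon-oxygen bond cleaves. It expected some positive character to build up at C3 during that cleavage. The forecaster reasoned that the methyl group on C1 would help the barrier modestly. The forecaster argued that the trifluoromethyl group would acidify H1 slightly and would destabilise positive character along the C1-C3 fragment. It judged that the alkene would gain no special stabilisation. The forecaster concluded that the trifluoromethyl group would raise the barrier slightly on balance. For the geometry, the forecaster expected C3-O8 to be stretched considerably and H1-C1 to be elongated only moderately. The forecaster reasoned that the hydrogen transfer would lag behind the carbon-oxygen cleavage. It thought that the structure would look product-like in the carbon-oxygen coordinate and would look otherwise in the hydrogen transfer. The forecaster judged that the transition state would be central overall.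

The calculation comes next. The level is ωB97M-V/def2-TZVP//B3LYP-D3(BJ)/def2-SVP in the gas phase and the energies are given in free energy (harmonic, 1 M), unless something else is named; a barrier is counted from the reactant at its lowest located minimum. The path has a single stage. The climb along that path comes out as a barrier of 45.6 kcal/mol in free energy (harmonic, 1 M) above the reactant at its lowest located minimum at ωB97M-V/def2-TZVP//B3LYP-D3(BJ)/def2-SVP in the gas phase. The blind forecast of 47.0 kcal/mol for the barrier in free energy (harmonic, 1 M) above the reactant at its lowest located minimum at ωB97M-V/def2-TZVP//B3LYP-D3(BJ)/def2-SVP in the gas phase lies 1.4 kcal/mol over the calculated value and counts as a hit. The overall step comes with a reaction energy in free energy (harmonic, 1 M) between the separate, relaxed molecules of the two sides at ωB97M-V/def2-TZVP//B3LYP-D3(BJ)/def2-SVP in the gas phase that comes to 3.6 kcal/mol.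

The geometry of the saddle point is the next question. The bond between C1 and H1 starts from an H1-C1 distance of 1.10 Å at the reactant end of the path and arrives at an H1-C1 distance of 1.40 Å at the transition state. The forecast of 1.35 Å for H1-C1 is 0.05 Å shorter than the calculated value and counts as a hit. The carbon-oxygen bond C3-O8 starts from a C3-O8 distance of 1.43 Å at the reactant end of the path and arrives at a C3-O8 distance of 1.88 Å at the transition state. The forecast of 2.02 Å for C3-O8 is 0.14 Å longer than the calculated value and counts as a hit. On the receiving side, the optimised structure has an H1-O9 distance of 1.22 Å, and the path ends with an H1-O9 distance of 0.98 Å at the product end of the path. The ring of reacting atoms also has an angle H1-C1-C3-O8 of -2° at the transition state.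

Bond orders describe the same structure in another way. Bond orders are Wiberg bond orders in the IAO basis and charges are IAO charges, at B3LYP-D3(BJ)/def2-SVP. The three bonds that form or break stand at an H1-O9 bond order of 0.44 at the transition state, an H1-C1 bond order of 0.38 and a C3-O8 bond order of 0.46. Elsewhere in the ring, the saddle point has a C1-C3 bond order of 1.29, an O8-C2 bond order of 1.45 and a C2-O9 bond order of 1.40. Along the path H1-C1 and H1-O9 change together.

How far has each bond come? H1-O9 has covered 55% of the way to its product bond order at the transition state, H1-C1 has covered 60% of the way to its product bond order, and C3-O8 has covered 51% of the way to its product bond order. By this measure, the forecast that the hydrogen transfer would lag behind the carbon-oxygen cleavage does not hold. The three forming and breaking bonds have made 55% of their change in bond order on average, and the structure has a synchronicity of 0.96 at the transition state. The blind forecast that the transition state would be central holds: the transition state is central.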